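Let us start with what the forecaster has on the board, and what is missing from it. It has the drawn structures, the bonds that change, the level and the medium; it has no number from the calculation. The reactant is `C=CCOC(C)C(N)=O`, or with labels on the reacting atoms `C=C[CH2:9][O:1][CH:6](C)[C:2](N)=O`. O1 is an ether oxygen. On one side it carries C9, the allylic carbon that bears H9. On the other side it carries C6, which bears a methyl group and the amide carbon C2. The products as drawn are `C=C/[CH:9]=[O+:1]\[CH-:6]C`, with a positive formal charge on O1 and a negative one on C6, and `N[CH:2]=O`. We can read the bond changes straight off: C6-C2 breaks, C9-H9 breaks, and C2-H9 forms.

Now the reasoning from the structures alone. The forecaster reasoned that the hydrogen transfer and the carbon-carbon cleavage would happen in one compact cyclic arrangement of the reacting atoms. It thought that this arrangement would be a poor geometry for such a transfer. The forecaster judged the charge-separated fragment to be intrinsically costly in energy, with the vinyl group on C9 expected to help the cationic side and the methyl group on C6 expected to do nothing for the carbanion. From that the forecaster concluded that the reaction should be strongly uphill and that the transition state should look like the products, that is, late. It expected C6-C2 to be stretched beyond a normal single bond at that point. It also expected C9-H9 to be elongated, with the hydrogen on its way to C2. The barrier, the forecaster argued, should carry both the cost of the poor geometry and the cost of the charge-separated product.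

We turn to the computed saddle point, and we begin with geometry. In the calculation, the path has a single stage, and the saddle point has a single imaginary frequency of 588i cm-1. The carbon-carbon bond starts with C6-C2 measuring 1.54 Å at the reactant end of the path, and the optimised saddle point has C6-C2 measuring 2.13 Å at the transition state. The forecast of 2.10 Å for C6-C2 was 0.03 Å too short, which counts as a hit. Next we look at the bond from which the hydrogen departs. We find C9-H9 measuring 1.11 Å at the reactant end of the path and then C9-H9 measuring 1.67 Å at the transition state. On that distance, the forecast of 1.45 Å for C9-H9 was 0.22 Å too short. The bond that receives the hydrogen shows C2-H9 measuring 1.23 Å, against C2-H9 measuring 1.12 Å at the product end of the path. As for the motion at the saddle point, of the stretching of the three forming and breaking bonds in the imaginary mode, C9-H9 makes up 55%.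

How far along are the bonds? A word on definitions before we answer: bond orders are Wiberg bond orders in the IAO basis and charges are IAO charges, at B3LYP-D3(BJ)/def2-SVP. With that settled, C2-H9 stands at 74% of its change in bond order at the transition state, and C9-H9 stands at 74% of its change in bond order. For the carbon-carbon bond, C6-C2 stands at 64% of its change in bond order. Over the set, the three forming and breaking bonds have made 71% of their change in bond order on average. The bond between C6 and O1, drawn single on both sides, carries a C6-O1 bond order of 1.15. That brings us to where the saddle point sits along the path: the blind forecast that the transition state would be late holds: the transition state is late.

Only the energies are left, and we fix the convention once: unless something else is named, an energy here is an electronic energy at ωB97M-V/def2-TZVP on geometries from B3LYP-D3(BJ)/def2-SVP in the gas phase, and a barrier is counted from the minimum at the reactant end of the path. The two ends of the path are separated by a 72.3 kcal/mol reaction energy in electronic energy between the minima at the two ends of the path at ωB97M-V/def2-TZVP//B3LYP-D3(BJ)/def2-SVP in the gas phase. For the climb itself we get a barrier in electronic energy above the minimum at the reactant end of the path at ωB97M-V/def2-TZVP//B3LYP-D3(BJ)/def2-SVP in the gas phase that comes to 82.7 kcal/mol. Set against that number, the blind forecast of 68.0 kcal/mol for the barrier in electronic energy above the minimum at the reactant end of the path at ωB97M-V/def2-TZVP//B3LYP-D3(BJ)/def2-SVP in the gas phase was 14.7 kcal/mol too low.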